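What does a forecaster think first on seeing this step, `C/[CH:8]=[CH:9]/CCC/[CH:3]=[C:4](\C(F)(F)F)[CH:1]=[CH2:2]>>C[C@H:8]1[CH2:2][CH:1]=[C:4](C(F)(F)F)[C@H:3]2CCC[C@@H:9]21`? The forecaster pictured one open chain that would carry both partners of the reaction.

What do the structures themselves show? The step drawn here, read from left to right, is an intramolecular Diels-Alder reaction. The diene runs from C2 through C1 and C4 to C3, and the dienophile is the alkene between C8 and C9. C4 carries the trifluoromethyl group, and C8 carries a methyl group. Three saturated carbons link C3 to C9. Two bonds form, C2-C8 and C3-C9. They close a six-membered ring, and the linking chain then forms a five-membered ring fused to it. C1-C4 rises to a double bond, while C1-C2, C3-C4 and C8-C9 drop to single bonds.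

How high should the barrier be? The forecaster thought the trifluoromethyl group would draw electron density out of the diene. The forecaster expected no strong pairing of donor and acceptor, since the dienophile had only alkyl groups. The forecaster also expected the short tether to add only a small penalty on the way to a trans ring fusion. From these points it concluded with a single figure for the barrier.

What should the two new bonds look like at the transition state? The forecaster expected them to be unequal. It reasoned that the tether would hold C3 and C9 close, and that C3-C9 would be the shorter bond. The forecaster thought C2-C8 would be the longer one, since it would join the terminal methylene to the methyl-bearing carbon.

Where on the path should the transition state sit? The forecaster pictured both bonds still well beyond the length of a single bond and the diene only partly reorganised. It concluded that the transition state would sit in the middle of the path.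

Now the calculation, and with it the height of the climb. The level is ωB97X-D/def2-TZVP//B3LYP-D3(BJ)/def2-SVP in the gas phase and the energies are given in electronic energy, unless something else is named; a barrier is counted from the reactant at its lowest located minimum. The path runs in one stage. The calculation gives a barrier of 25.9 kcal/mol in electronic energy above the reactant at its lowest located minimum at ωB97X-D/def2-TZVP//B3LYP-D3(BJ)/def2-SVP in the gas phase. The blind forecast of 26.0 kcal/mol for the barrier in electronic energy above the reactant at its lowest located minimum at ωB97X-D/def2-TZVP//B3LYP-D3(BJ)/def2-SVP in the gas phase came out 0.1 kcal/mol too high, which counts as a hit. The step as a whole comes with a reaction energy in electronic energy between the separate, relaxed molecules of the two sides at ωB97X-D/def2-TZVP//B3LYP-D3(BJ)/def2-SVP in the gas phase that comes to -41.0 kcal/mol.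

What of the two new bonds? The optimised structure of the saddle has C2-C8 measuring 2.33 Å at the transition state. The forecast of 2.35 Å for C2-C8 came out 0.02 Å too long, which counts as a hit. The bond that closes next to the tether shows C3-C9 measuring 2.19 Å. The forecast of 2.10 Å for C3-C9 came out 0.09 Å too short, which counts as a hit. For scale, the new bonds stand with C2-C8 measuring 1.54 Å at the product end of the path and C3-C9 measuring 1.53 Å. The saddle itself has a single imaginary frequency of 456i cm-1. Of the stretching of the two forming bonds in the imaginary mode, C2-C8 makes up 57%.

What do the reacting carbons carry along the way? By bond order is meant the Wiberg bond order in the IAO basis, by charge the IAO charge, at B3LYP-D3(BJ)/def2-SVP. The terminal methylene carbon has a charge of -0.28 e on C2 at the reactant end of the path and a charge of -0.27 e on C2 at the transition state. The methyl-bearing carbon has a charge of -0.13 e on C8 at the reactant end of the path and a charge of -0.11 e on C8 at the transition state. The diene's other end has a charge of -0.08 e on C3 at the reactant end of the path and a charge of -0.08 e on C3 at the transition state. Its partner in the dienophile has a charge of -0.14 e on C9 at the reactant end of the path and a charge of -0.13 e on C9 at the transition state.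

How far have the bonds come? The two new bonds show a C2-C8 bond order of 0.33 and a C3-C9 bond order of 0.36. Within the diene, the calculation has a C2-C1 bond order of 1.55, a C1-C4 bond order of 1.32 and a C4-C3 bond order of 1.43. The dienophile keeps a C8-C9 bond order of 1.50. The two forming bonds have made 35% of their change in bond order on average. The blind forecast that the transition state would be central does not hold: the saddle point is early.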